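The bonds to make and break can be read straight from the drawing, `Clc1ccc([C:6]2=[CH:4][CH2:1][CH:10]=[CH:9][CH2:3]2)cc1>>Clc1ccc(-[c:6]2[cH:4][cH:1][cH:10][cH:9][cH:3]2)cc1.[H][H]`: H1-H3 forms, H1-C1 breaks and C3-H3 breaks. So one new bond appears and two old ones go, and all three involve the same two hydrogens. H1 is on C1 and H3 is on C3, and these are the two ring carbons that carry two hydrogens each in the starting material, `Clc1ccc([C:6]2=[CH:4][CH2:1][CH:10]=[CH:9][CH2:3]2)cc1`. Going round the ring from C1, one path runs through C4 and C6 to C3, the other through C10 and C9, so the two carbons that give up hydrogen stand two atoms apart on either path. C6 carries the chlorophenyl ring, and no bond of that ring changes in the drawing. In the product, `Clc1ccc(-[c:6]2[cH:4][cH:1][cH:10][cH:9][cH:3]2)cc1`, the six atoms of the other ring form a benzene ring, and `[H][H]` leaves as the second product. C1-C4, C1-C10, C6-C3 and C3-C9 gain double-bond character.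

The step drawn here, read from left to right, is a loss of dihydrogen from a cyclohexa-1,4-diene to an arene.

Three things are open. How high does the saddle point stand above the starting material when H1 and H3 leave as one molecule? Does the step as drawn release energy or cost energy? And how far do those two numbers differ from level to level?

The saddle point and the minima on both sides were optimised at B3LYP-D3(BJ)/def2-SVP, and each further level here is a single point on those structures. What follows is electronic energy at B3LYP-D3(BJ)/def2-SVP in the gas phase wherever nothing else is named, with each barrier counted from the reactant at its lowest located minimum. For the climb to the saddle point the calculation gives a barrier of 46.0 kcal/mol in electronic energy above the reactant at its lowest located minimum at B3LYP-D3(BJ)/def2-SVP in the gas phase. For the overall step it finds a reaction energy in electronic energy between the separate, relaxed molecules of the two sides at B3LYP-D3(BJ)/def2-SVP in the gas phase that comes to -1.7 kcal/mol.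

The next single point keeps the method of the optimisation and changes the basis set. How high is the saddle point here? This single point gives a barrier of 46.2 kcal/mol in electronic energy above the reactant at its lowest located minimum at B3LYP-D3(BJ)/def2-TZVP//B3LYP-D3(BJ)/def2-SVP in the gas phase. For the overall step there is a reaction energy in electronic energy between the separate, relaxed molecules of the two sides at B3LYP-D3(BJ)/def2-TZVP//B3LYP-D3(BJ)/def2-SVP in the gas phase that comes to -3.8 kcal/mol. Set against B3LYP-D3(BJ)/def2-SVP, B3LYP-D3(BJ)/def2-TZVP//B3LYP-D3(BJ)/def2-SVP moves the barrier, counted from the reactant at its lowest located minimum, by 0.2 kcal/mol, which counts as about the same, both in electronic energy in the gas phase.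

Another method comes in with the next single point, which keeps the basis set of the optimisation. The calculation now has a barrier of 50.9 kcal/mol in electronic energy above the reactant at its lowest located minimum at ωB97X-D/def2-SVP//B3LYP-D3(BJ)/def2-SVP in the gas phase. Beside it stands a reaction energy in electronic energy between the separate, relaxed molecules of the two sides at ωB97X-D/def2-SVP//B3LYP-D3(BJ)/def2-SVP in the gas phase that comes to 2.8 kcal/mol. Set against B3LYP-D3(BJ)/def2-SVP, ωB97X-D/def2-SVP//B3LYP-D3(BJ)/def2-SVP raises the barrier, counted from the reactant at its lowest located minimum, by 4.9 kcal/mol, both in electronic energy in the gas phase.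

The last single point uses the same method with another basis set. Here the step carries a barrier of 51.0 kcal/mol in electronic energy above the reactant at its lowest located minimum at ωB97X-D/6-311+G(d,p)//B3LYP-D3(BJ)/def2-SVP in the gas phase. Beside it stands a reaction energy in electronic energy between the separate, relaxed molecules of the two sides at ωB97X-D/6-311+G(d,p)//B3LYP-D3(BJ)/def2-SVP in the gas phase that comes to 1.6 kcal/mol. Set against B3LYP-D3(BJ)/def2-SVP, ωB97X-D/6-311+G(d,p)//B3LYP-D3(BJ)/def2-SVP raises the barrier, counted from the reactant at its lowest located minimum, by 5.0 kcal/mol, both in electronic energy in the gas phase.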